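Take a look at the two partners, and start with what sits on the reacting atoms. In `c1ccc([N+:7](=[CH2:9])[O-:8])cc1` the nitrogen N7 carries a phenyl group and the oxygen O8, and it is joined by a double bond to the methylene end C9. You can also read off the formal charges: positive on N7, negative on O8. In `Fc1c(F)c(F)c([C:1]#[CH:6])c(F)c1F` the triple bond C1-C6 has two very different ends. C1 carries a phenyl ring with five fluorine atoms, and C6 carries a single hydrogen.

Now put the two side by side, as the whole step is drawn: `c1ccc([N+:7](=[CH2:9])[O-:8])cc1.Fc1c(F)c(F)c([C:1]#[CH:6])c(F)c1F>>Fc1c(F)c(F)c([C:1]2=[CH:6][O:8][N:7](c3ccccc3)[CH2:9]2)c(F)c1F`.

The step drawn here, read from left to right, is a 1,3-dipolar cycloaddition of a nitrone to an alkyne.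

You can count the changes on the drawing yourselves. Two bonds form, C9-C1 and O8-C6. So the methylene end of one partner meets the carbon of the other that bears the fluorinated ring, and the oxygen meets the carbon that bears the hydrogen. C9-N7 drops to a single bond, and C1-C6 is drawn as a double bond in the product. That product, `Fc1c(F)c(F)c([C:1]2=[CH:6][O:8][N:7](c3ccccc3)[CH2:9]2)c(F)c1F`, holds a five-membered ring of one nitrogen, one oxygen and three carbons. The phenyl group stays on N7, and the fluorinated ring stays on C1.

Before you walk along the path, here are the terms we will use. For all that comes, energies are given in electronic energy at B3LYP-D3(BJ)/def2-SVP in the gas phase and a barrier is counted from the complex of the two partners, unless something else is named. Throughout, by bond order is meant the Wiberg bond order in the IAO basis.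

Where do C9-C1 and O8-C6 stand on the way to the saddle point? In the calculation, once 26% of the stretch of the path in which the bonds change lies behind, the electronic energy at B3LYP-D3(BJ)/def2-SVP in the gas phase has come to 13.1 kcal/mol above the complex of the two partners; C9-C1 measures 2.56 Å (bond order 0.12), O8-C6 measures 2.25 Å (0.16).

Where does the transition state lie? 44% of the stretch of the path in which the bonds change lies before the transition state.

How high is it? The calculation gives a 15.4 kcal/mol barrier above the complex of the two partners, in electronic energy at B3LYP-D3(BJ)/def2-SVP in the gas phase. Right beside it stands a 17.4 kcal/mol barrier above the complex of the two partners, in electronic energy at ωB97M-V/def2-TZVP//B3LYP-D3(BJ)/def2-SVP in the gas phase.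

How far have the bond changes come at that saddle point? Judged by how far the bond changes have come at the transition state, 29% on average (under 40% early, over 60% late), the transition state is early; the per cent of the stretch says where it lies on the way, which is another measure. The path has a single stage.

And what do C9-C1 and O8-C6 look like beyond the saddle point? On the computed path, once 76% of the stretch of the path in which the bonds change lies behind, the electronic energy at B3LYP-D3(BJ)/def2-SVP in the gas phase has come to 4.1 kcal/mol below the complex of the two partners; C9-C1 measures 1.91 Å (bond order 0.74), O8-C6 measures 1.67 Å (0.80).

At 76% of that stretch the path is not yet at its end: the energy there lies 41.5 kcal/mol above the minimum at the product end of the path. The step as a whole comes out with a reaction energy of -45.6 kcal/mol between the minima at the two ends of the path, in electronic energy at B3LYP-D3(BJ)/def2-SVP in the gas phase.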